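How high is the barrier of this step, and how does the number move with the kind of energy and the starting point of the count?

In `COC(=O)[C:6](C(C)=O)=[N+:9]=[N-:3].C/[CH:1]=[CH:7]\OC(F)(F)F>>COC(=O)[C@:6]1(C(C)=O)[N:9]=[N:3][C@@H:1](C)[C@H:7]1OC(F)(F)F`, C6 carries an ester group and a ketone group beside the diazo nitrogens N9 and N3, C7 carries the trifluoromethoxy group, and C1 carries the methyl group. C7 and C1 are joined by a double bond, and C6 is doubly bonded to N9. C6-C7 forms and N3-C1 forms, so a ring of five atoms closes through C6, N9, N3, C1 and C7. C6-N9 drops to a single bond, and C7-C1 drops to a single bond.

As drawn, from left to right, this step is a 1,3-dipolar cycloaddition of a diazo compound to an alkene.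

The forecaster reasoned that the two carbonyl groups on C6 made the dipole strongly electron-poor. It expected the trifluoromethyl group to blunt the donating power of the oxygen, so the alkene would be only modestly activated. The forecaster judged that joining C6 to the oxygen-bearing C7 was the electronically less favourable orientation, but was probably mistaken, since the usual polarity matches the nucleophilic diazo carbon with that end of an enol ether. It also expected the new quaternary carbon beside the trifluoromethoxy group to add cost at the transition state. The forecaster concluded that the barrier would stand above that of a well-matched pair. For the reaction energy it reasoned that forming two sigma bonds should release much energy. It expected the conjugation of the diazo unit with both carbonyl groups to eat into that gain, and the substituted product ring should do the same.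

For the barrier itself, unless something else is named, an energy here is an electronic energy at ωB97M-V/def2-TZVP on geometries from B3LYP-D3(BJ)/def2-SVP in the gas phase and a barrier is counted from the separated molecules. The calculation finds a 26.2 kcal/mol barrier above the separated molecules, in electronic energy at ωB97M-V/def2-TZVP//B3LYP-D3(BJ)/def2-SVP in the gas phase. The blind forecast of 22.0 kcal/mol for the barrier in electronic energy above the separated molecules at ωB97M-V/def2-TZVP//B3LYP-D3(BJ)/def2-SVP in the gas phase was 4.2 kcal/mol too low.

Now the kind of energy changes, term by term, starting from that bare electronic value. Zero-point energy is the first term. The saddle point then stands at a 27.1 kcal/mol barrier above the separated molecules, in electronic energy with zero-point energy at ωB97M-V/def2-TZVP//B3LYP-D3(BJ)/def2-SVP in the gas phase. The next term is the heat taken up at constant pressure in carrying the reacting molecules to the saddle point. Its value here is a 26.6 kcal/mol barrier above the separated molecules, in enthalpy at ωB97M-V/def2-TZVP//B3LYP-D3(BJ)/def2-SVP in the gas phase. Free energy is next, and it appears as a 40.7 kcal/mol barrier above the separated molecules, in free energy (harmonic, 1 atm) at ωB97M-V/def2-TZVP//B3LYP-D3(BJ)/def2-SVP in the gas phase. The treatment of the low modes comes next. It brings a 41.8 kcal/mol barrier above the separated molecules, in free energy (low modes after Grimme, 1 atm) at ωB97M-V/def2-TZVP//B3LYP-D3(BJ)/def2-SVP in the gas phase. The standard state is the last term. Changing it gives a 38.8 kcal/mol barrier above the separated molecules, in free energy (harmonic, 1 M) at ωB97M-V/def2-TZVP//B3LYP-D3(BJ)/def2-SVP in the gas phase and a 39.9 kcal/mol barrier above the separated molecules, in free energy (low modes after Grimme, 1 M) at ωB97M-V/def2-TZVP//B3LYP-D3(BJ)/def2-SVP in the gas phase.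

So far every barrier started from the separated molecules. The other starting point is the complex of the two partners at the reactant end of the path. That zero yields a 32.1 kcal/mol barrier above the complex of the two partners, in electronic energy at ωB97M-V/def2-TZVP//B3LYP-D3(BJ)/def2-SVP in the gas phase. In the same count the free energy stands at a 33.3 kcal/mol barrier above the complex of the two partners, in free energy (low modes after Grimme, 1 atm) at ωB97M-V/def2-TZVP//B3LYP-D3(BJ)/def2-SVP in the gas phase. The two zeros can also be compared directly. Counted from the complex of the two partners the barrier in electronic energy at B3LYP-D3(BJ)/def2-SVP in the gas phase is 8.9 kcal/mol higher than counted from the separated molecules. The depth of the complex is no sharp number here: in a double-zeta basis close partners borrow each other's basis functions, and that lowers both the complex and the transition state by a few kcal/mol against the separated molecules.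

The last question is where the step leads. The step shows a -6.3 kcal/mol reaction energy between the minima at the two ends of the path, in electronic energy at B3LYP-D3(BJ)/def2-SVP in the gas phase. The same two ends give a -14.0 kcal/mol reaction energy between the minima at the two ends of the path, in electronic energy at ωB97M-V/def2-TZVP//B3LYP-D3(BJ)/def2-SVP in the gas phase. The separate molecules show a -24.4 kcal/mol reaction energy between the separate, relaxed molecules of the two sides, in electronic energy at ωB97M-V/def2-TZVP//B3LYP-D3(BJ)/def2-SVP in the gas phase. The blind forecast of -22.0 kcal/mol for the reaction energy in electronic energy between the separate, relaxed molecules of the two sides at ωB97M-V/def2-TZVP//B3LYP-D3(BJ)/def2-SVP in the gas phase was 2.4 kcal/mol too high.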